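`N[C:4](C[O:7][CH:8]=O)=[O:3]`

As drawn, the reacting carbon C4 carries an amino group and a doubly bonded oxygen, O3, and a methylene carbon links C4 to O7, which bears the formyl carbon C8: `N[C:4](C[O:7][CH:8]=O)=[O:3]>>N[C@@:4]1([O:3][CH:8]=O)C[O:7]1`. In this step, as in every member of its class, two carbon-oxygen bonds form, a carbon-oxygen bond breaks and a carbon-oxygen double bond becomes a single bond; the members are steps that start from one molecule, all from two public data sets and recomputed here. The sorting looks at the changing bonds and at which of them share an atom, at nothing beyond in the molecule; the members hold up to 10 non-hydrogen atoms. The reactant is an open chain with a primary amide at one end, a formate ester at the other and the methylene carbon between them. C8 bears one hydrogen and a doubly bonded oxygen, and its single bond runs to O7. In this molecule O3 is bonded to C4 alone, and the path from C4 to O7 runs through the methylene carbon. In the step, C4-O7 forms, O3-C8 forms, O7-C8 breaks and C4-O3 drops to a single bond. At the saddle point the reacting atoms C4, O3, C8 and O7 form a ring of four atoms. New in the product is a three-membered ring of C4, the methylene carbon and O7. The ring carbon C4 keeps its amino group and now bears O3, and the formyl carbon C8 is now attached to O3, which makes a formate ester on that oxygen. The two barriers told here count from the minimum at the reactant end of the path; in this class one molecule passes through the saddle point; all at B3LYP-D3(BJ)/def2-SVP in the gas phase, the geometries and harmonic frequencies too. A barrier with zero-point energy is the electronic barrier plus the change in the energy that vibrations retain at absolute zero. This step's barrier goes from 58.9 kcal/mol in electronic energy to 57.6 kcal/mol with zero-point energy: by -1.3 kcal/mol. 65 of this class's steps give a median correction of -1.8 kcal/mol; their middle four fifths span -3.2 kcal/mol to -1.1 kcal/mol; the step told here lies inside that range. To estimate a further step of this class, take 1.8 kcal/mol off its electronic barrier and expect to be within 1.4 kcal/mol, as for at least four in five counted steps. 58.9 kcal/mol less 1.8 kcal/mol leaves 57.1 kcal/mol; computed: 57.6 kcal/mol; the gap, 0.5 kcal/mol, lies inside the margin.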